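Which bonds does this step make and break, and what does the calculation give for its barrier?

In `C[Se@@:8]([CH2:5][C:1](c1ccc(F)cc1)=[CH2:9])=[O:6]>>C[Se:8][O:6][CH2:9][C:1](c1ccc(F)cc1)=[CH2:5]`, the bond C9-O6 forms and the bond C5-Se8 breaks. As drawn, from left to right, this step is a [2,3]-sigmatropic rearrangement of an allylic sulfoxide or selenoxide (the Mislow-Evans type).

The reactant, `[CH2:9]=[C:1]([CH2:5][Se@:8](C)=[O:6])c1ccc(F)cc1`, is a selenoxide. Its selenium atom Se8 carries three groups as drawn: a methyl group, the oxygen O6 by a double bond, and the methylene carbon C5. The drawing marks Se8 as a stereocentre. C5 is joined by a single bond to C1, and C1 is the inner carbon of a terminal alkene whose other end is the methylene carbon C9. C1 also carries a phenyl ring with a fluorine atom para to it. This ring and the methyl group on Se8 lie outside the reacting atoms and appear unchanged on both sides. The reacting atoms are five: Se8, O6, C9, C1 and C5. O6 is bonded to Se8 alone, and C9 bears two hydrogens besides its double bond to C1. At the saddle point the reacting atoms form a ring of five atoms, which runs Se8, O6, C9, C1, C5. In the same step, C1-C5 rises to a double bond, C9-C1 drops to a single bond and Se8-O6 drops to a single bond. The product, `[CH2:5]=[C:1]([CH2:9][O:6][Se:8]C)c1ccc(F)cc1`, has O6 as a link between Se8 and C9. Se8 now bears the methyl group and O6 and has no stereo mark, and C5 is the terminal methylene of the alkene on C1.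

Counted from the reactant at its lowest located minimum: electronic energies, gas phase, geometries from B3LYP-D3(BJ)/def2-SVP throughout. This step's barrier is 16.1 kcal/mol at M06-2X/def2-TZVP and 16.3 kcal/mol at ωB97M-V/def2-TZVP: it moves by +0.2 kcal/mol. Among the 63 steps of its class computed alike the median move is +0.4 kcal/mol; between -0.3 kcal/mol and +1.0 kcal/mol lie eight of ten: this step lies inside that span. Between M06-2X/def2-TZVP and ωB97M-V/def2-TZVP the class's median move is small, +0.4 kcal/mol: on a next step of this class computed alike it is the allowance that counts: 0.7 kcal/mol around the barrier at M06-2X/def2-TZVP with the median added, as in eight of ten or more of these steps. For this step the sum is 16.5 kcal/mol and the barrier at ωB97M-V/def2-TZVP 16.3 kcal/mol: 0.2 kcal/mol apart, within the allowance; taken as it is, the barrier at M06-2X/def2-TZVP misses that at ωB97M-V/def2-TZVP by 0.2 kcal/mol; this step is itself among the 63 steps counted.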